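Bonds to make and break, by label, in `CN(C)C(=O)[C:3]1=[CH:11][CH:5]=[CH:2][CH2:10][CH2:12]1.Cl[C:7]#[CH:1]>>CN(C)C(=O)[c:3]1[cH:11][cH:5][cH:2][cH:10][cH:12]1.Cl[CH:7]=[CH2:1]`: H10-C1 and H12-C7 form, H10-C10 and C12-H12 break. The step drawn here, read from left to right, is a transfer of two hydrogens from a cyclohexadiene to an alkyne, drawn as one step. On the left, the cyclohexadiene `CN(C)C(=O)[C:3]1=[CH:11][CH:5]=[CH:2][CH2:10][CH2:12]1` is a six-membered carbon ring with double bonds between C3 and C11 and between C5 and C2. C3 bears the dimethylamide group. C10 and C12 are the two ring methylene carbons, bonded to each other, with C12 next to C3 and C10 next to C2. The alkyne `[CH:1]#[C:7]Cl` is chloroethyne: C7 carries the chlorine, C1 carries a hydrogen, and a triple bond joins them. On the right, `CN(C)C(=O)[c:3]1[cH:11][cH:5][cH:2][cH:10][cH:12]1` is a benzene ring with the dimethylamide group on C3 and one hydrogen on each of the other five ring carbons, and `[CH2:1]=[CH:7]Cl` is chloroethene. H10 passes from C10 to C1, which then is a methylene end. H12 passes from C12 to C7, which then holds the former H12 and the chlorine. C1-C7, triple on the left, is drawn double on the right. C10-C12, C10-C2 and C12-C3, drawn single on the left, gain double-bond character in the benzene ring. The comparison is of electronic energies in the gas phase; both levels are run on one set of geometries, from B3LYP-D3(BJ)/def2-SVP; each reaction energy is taken between the separate, relaxed molecules of the two sides. This step's reaction energy is -55.2 kcal/mol at M06-2X/def2-TZVP and -56.2 kcal/mol at ωB97M-V/def2-TZVP: the reaction energy shifts by -1.0 kcal/mol. Within the class, over 46 counted steps, shifts run from -1.2 kcal/mol to -0.2 kcal/mol in eight cases of ten, with a median of -0.8 kcal/mol; this step is among those counted and lies inside that span. With a further step of this class in hand, the class's rule gives that step's reaction energy at ωB97M-V/def2-TZVP as the one at M06-2X/def2-TZVP less 0.8 kcal/mol, allowing 0.6 kcal/mol, that span's farthest reach from its median; such a margin covers the move from one level to the other and says nothing of the error left at the second; 0.6 kcal/mol of margin on a median of 0.8 kcal/mol is more than half: what carries to a further step is the direction of the shift more than its size. On this step: -55.2 kcal/mol less 0.8 kcal/mol gives -56.0 kcal/mol, where ωB97M-V/def2-TZVP gives -56.2 kcal/mol, 0.2 kcal/mol away, inside the margin; if the 0.8 kcal/mol is left out, the gap comes to 1.0 kcal/mol.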